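Two fluorine atoms are the single change: the phenyl ring at the end of the molecule becomes a 3,5-difluorophenyl ring. The phenyl member reacts as `O=[c:3]1[o:5][c:1](-c2ccc(-c3ccccc3)o2)[n:9][s:6]1>>O=[C:3]=[O:5].c1ccc(-c2ccc([C:1]#[N+:9][S-:6])o2)cc1`, and the 3,5-difluorophenyl member starts from `O=c1oc(-c2ccc(-c3cc(F)cc(F)c3)o2)ns1`.

The five-membered ring is the part that comes apart. It holds C1, O5, C3, S6 and N9, with the carbonyl oxygen on C3. C1-O5 and S6-C3 break, and carbon dioxide leaves. For the phenyl member, what remains is `[S-:6][N+:9]#[C:1]c1ccc(-c2ccccc2)o1`, with C1, N9 and S6 as a chain on the furan ring. Neither fluorine sits on an atom that loses a bond, nor on a neighbour of one. Both are on the outer ring, and the furan ring stands between that ring and C1.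

Two questions are open. Does a change this remote touch the barrier at all? And does it alter the way the five-membered ring comes apart?

One convention first: barriers are counted from the reactant at its lowest located minimum; unless something else is named they are given in electronic energy, in the gas phase, at ωB97M-V/def2-TZVP//B3LYP-D3(BJ)/def2-SVP. The phenyl member has a 42.9 kcal/mol barrier in electronic energy above the reactant at its lowest located minimum at ωB97M-V/def2-TZVP//B3LYP-D3(BJ)/def2-SVP in the gas phase for the phenyl member. The 3,5-difluorophenyl member has a 43.9 kcal/mol barrier in electronic energy above the reactant at its lowest located minimum at ωB97M-V/def2-TZVP//B3LYP-D3(BJ)/def2-SVP in the gas phase for the 3,5-difluorophenyl member. Set side by side, the barrier in electronic energy above the reactant at its lowest located minimum at ωB97M-V/def2-TZVP//B3LYP-D3(BJ)/def2-SVP in the gas phase of the phenyl member lies 1.1 kcal/mol below that of the 3,5-difluorophenyl member.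

Now the transition state of each member, one bond at a time. Bond orders are Wiberg bond orders in the IAO basis, at B3LYP-D3(BJ)/def2-SVP. C1 is the ring atom that carries the furan ring, and the outer ring is tied to the reacting atoms through that link. The bond to look at is therefore C1-O5. How does it stand against S6-C3 in each member? C1-O5 is further along than S6-C3 at the transition state of the phenyl member. Turning to the fluorinated ring, at the transition state of the 3,5-difluorophenyl member, S6-C3 is less advanced than C1-O5.

Where on the path does the saddle point sit? The transition state is late in both members. How far has each bond moved, and how evenly do the two break? The two members are about the same in the mean share of their change in bond order that the two breaking bonds have made, the share of its change in bond order that C1-O5 has made, the share of its change in bond order that S6-C3 has made and the synchronicity, all at the transition state.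

At the end of the step, the reaction energy in electronic energy between the separate, relaxed molecules of the two sides at ωB97M-V/def2-TZVP//B3LYP-D3(BJ)/def2-SVP in the gas phase for the 3,5-difluorophenyl member, 22.2 kcal/mol, and that for the phenyl member, 21.9 kcal/mol, are about the same.

Finally, with the method that built the geometries, the barrier in electronic energy above the reactant at its lowest located minimum at B3LYP-D3(BJ)/def2-SVP in the gas phase for the 3,5-difluorophenyl member, 35.4 kcal/mol, and that for the phenyl member, 34.9 kcal/mol, are about the same.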